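`CS/[CH:3]=[CH:8]/[CH:6]=[CH2:1].c1cncc(C[CH:4]=[O:9])c1`

A methylthio group sits on C3 of `CS/[CH:3]=[CH:8]/[CH:6]=[CH2:1]`, at one end of the chain C3, C8, C6, C1, which carries the double bonds C8-C3 and C1-C6. A methylene group bearing a pyridine ring sits on C4 of `c1cncc(C[CH:4]=[O:9])c1`, the aldehyde carbon doubly bonded to O9. The step is drawn as `CS/[CH:3]=[CH:8]/[CH:6]=[CH2:1].c1cncc(C[CH:4]=[O:9])c1>>CS[C@H:3]1[CH:8]=[CH:6][CH2:1][C@H:4](Cc2cccnc2)[O:9]1`. C1-C4 forms and C3-O9 forms, two new bonds. C8-C3 drops to a single bond, C1-C6 drops to a single bond, C4-O9 drops to a single bond and C6-C8 rises to a double bond. The new ring holds six atoms, with O9 joined to C3.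

The step drawn here, read from left to right, is a hetero-Diels-Alder reaction of a diene with a heterodienophile.

The forecaster expected this carbonyl to be a poor partner for the diene. It reasoned that the carbon-oxygen bond should be polar and long at the saddle point. The forecaster judged that the sulfur on C3 would help only in part. It reasoned that two pi bonds becoming two sigma bonds should release energy. The forecaster expected the arrangement at C3 next to the ring oxygen to add stabilisation. It reasoned that lost conjugation in the diene would keep the release below that of an all-carbon cycloaddition, but it mistook the cause: the diene loses its conjugation in both, and the usual reason is the stronger carbon-oxygen pi bond that is given up.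

Energies here follow one convention: the level is ωB97M-V/def2-TZVP//B3LYP-D3(BJ)/def2-SVP in the gas phase, the energies are given in electronic energy and a barrier is counted from the separated molecules, unless something else is named. The calculation gives a barrier that comes to 18.5 kcal/mol in electronic energy above the separated molecules at ωB97M-V/def2-TZVP//B3LYP-D3(BJ)/def2-SVP in the gas phase. The blind forecast of 26.0 kcal/mol for the barrier in electronic energy above the separated molecules at ωB97M-V/def2-TZVP//B3LYP-D3(BJ)/def2-SVP in the gas phase proved 7.5 kcal/mol too high.

Zero-point energy comes next, with a barrier that comes to 21.0 kcal/mol in electronic energy with zero-point energy above the separated molecules at ωB97M-V/def2-TZVP//B3LYP-D3(BJ)/def2-SVP in the gas phase. Enthalpy brings a barrier that comes to 19.7 kcal/mol in enthalpy above the separated molecules at ωB97M-V/def2-TZVP//B3LYP-D3(BJ)/def2-SVP in the gas phase. Harmonic free energy then yields a barrier that comes to 36.5 kcal/mol in free energy (harmonic, 1 atm) above the separated molecules at ωB97M-V/def2-TZVP//B3LYP-D3(BJ)/def2-SVP in the gas phase. The treatment of the low modes leads to a barrier that comes to 36.4 kcal/mol in free energy (low modes after Grimme, 1 atm) above the separated molecules at ωB97M-V/def2-TZVP//B3LYP-D3(BJ)/def2-SVP in the gas phase. The standard state of a free energy for dissolved species is the fixed concentration at which each species is counted. Moved to the molar standard state, the harmonic free energy stands at a barrier that comes to 34.6 kcal/mol in free energy (harmonic, 1 M) above the separated molecules at ωB97M-V/def2-TZVP//B3LYP-D3(BJ)/def2-SVP in the gas phase. With low modes after Grimme, the same state gives a barrier that comes to 34.5 kcal/mol in free energy (low modes after Grimme, 1 M) above the separated molecules at ωB97M-V/def2-TZVP//B3LYP-D3(BJ)/def2-SVP in the gas phase.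

Turning to the level of theory, with the saddle point and the minima on both sides kept as optimised at B3LYP-D3(BJ)/def2-SVP, the barrier in electronic energy above the separated molecules in the gas phase comes to 11.5 kcal/mol at B3LYP-D3(BJ)/def2-SVP, 17.2 kcal/mol at M06-2X/6-311+G(d,p), 15.1 kcal/mol at M06-2X/6-31G(d), 15.1 kcal/mol at ωB97X-D/def2-SVP and 18.5 kcal/mol at ωB97M-V/def2-TZVP. Set against the geometry's own level, from B3LYP-D3(BJ)/def2-SVP to M06-2X/6-31G(d)//B3LYP-D3(BJ)/def2-SVP the barrier, counted from the separated molecules, rises by 3.6 kcal/mol; both barriers are in electronic energy in the gas phase. Likewise, from B3LYP-D3(BJ)/def2-SVP to ωB97X-D/def2-SVP//B3LYP-D3(BJ)/def2-SVP the barrier, counted from the separated molecules, rises by 3.6 kcal/mol; both barriers are in electronic energy in the gas phase. In the same comparison, from B3LYP-D3(BJ)/def2-SVP to M06-2X/6-311+G(d,p)//B3LYP-D3(BJ)/def2-SVP the barrier, counted from the separated molecules, rises by 5.7 kcal/mol; both barriers are in electronic energy in the gas phase.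

The step has a reaction energy of -16.2 kcal/mol in electronic energy between the minima at the two ends of the path at B3LYP-D3(BJ)/def2-SVP in the gas phase. The path reaches a reaction energy of -20.5 kcal/mol in electronic energy between the minima at the two ends of the path at ωB97M-V/def2-TZVP//B3LYP-D3(BJ)/def2-SVP in the gas phase. The molecules show a reaction energy of -32.6 kcal/mol in electronic energy between the separate, relaxed molecules of the two sides at ωB97M-V/def2-TZVP//B3LYP-D3(BJ)/def2-SVP in the gas phase. The blind forecast of -18.0 kcal/mol for the reaction energy in electronic energy between the separate, relaxed molecules of the two sides at ωB97M-V/def2-TZVP//B3LYP-D3(BJ)/def2-SVP in the gas phase proved 14.6 kcal/mol too high.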